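What does it mean to say this reaction has "a barrier", and how high is it?

Start with what the drawing shows. In `O=c1o[cH:5][c:3](C(F)(F)F)[cH:7][cH:8]1`, C5 is bonded to the ring oxygen, C3 carries the trifluoromethyl group, and C8 stands next to the carbonyl carbon. C7 lies between C3 and C8. In `c1csc([C:6]#[CH:4])c1`, C6 carries the thiophene ring and C4 is the terminal carbon with its hydrogen. The whole step is drawn as `O=c1o[cH:5][c:3](C(F)(F)F)[cH:7][cH:8]1.c1csc([C:6]#[CH:4])c1>>O=C1O[C@H:5]2[C:3](C(F)(F)F)=[CH:7][C@@H:8]1[C:6](c1cccs1)=[CH:4]2`.

The step drawn here, read from left to right, is a Diels-Alder reaction of a 2-pyrone with an alkyne.

Two bonds form, C8-C6 and C5-C4. C3-C7 rises to a double bond, C8-C7 and C3-C5 drop to single bonds, and the triple bond C6-C4 becomes a double bond.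

From the structures one would expect two costs: the ring would give up its delocalization, and the alkyne would have to bend. The forecaster reasoned that alkyne partners would be slower than alkenes. It also reasoned that the match of a donor alkyne with an acceptor ring would ease the climb somewhat. It expected the lost delocalization to eat into the gain from the new bonds, so the step should be moderately downhill.

Now we need a convention: what follows is electronic energy at ωB97M-V/def2-TZVP on geometries from B3LYP-D3(BJ)/def2-SVP in the gas phase wherever nothing else is named, with each barrier counted from the separated molecules. The calculation gives a 24.6 kcal/mol barrier in electronic energy above the separated molecules at ωB97M-V/def2-TZVP//B3LYP-D3(BJ)/def2-SVP in the gas phase. Concerning that climb, the blind forecast of 25.0 kcal/mol for the barrier in electronic energy above the separated molecules at ωB97M-V/def2-TZVP//B3LYP-D3(BJ)/def2-SVP in the gas phase lies 0.4 kcal/mol over the calculated value and counts as a hit.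

The same saddle point also stands at a 30.7 kcal/mol barrier in electronic energy above the complex of the two partners at ωB97M-V/def2-TZVP//B3LYP-D3(BJ)/def2-SVP in the gas phase. This complex is the minimum at the reactant end of the path, a starting point of its own.

The distance between the two zeros can be stated directly. Counted from the complex of the two partners the barrier in electronic energy at B3LYP-D3(BJ)/def2-SVP in the gas phase is 8.5 kcal/mol higher than counted from the separated molecules. Keep basis-set superposition in mind: with a double-zeta basis, partners that sit close use each other's basis functions, so the complex and the saddle point both come out a few kcal/mol too low relative to the separated molecules.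

Next, keep the geometries and change the method of the energy. Here, on the geometries optimised at B3LYP-D3(BJ)/def2-SVP, the saddle point's and those of the minima on both sides, the barrier in electronic energy above the separated molecules in the gas phase comes to 13.8 kcal/mol at B3LYP-D3(BJ)/def2-SVP, 17.7 kcal/mol at B3LYP-D3(BJ)/def2-TZVP, 19.5 kcal/mol at M06-2X/6-31G(d), 20.6 kcal/mol at ωB97X-D/def2-SVP and 24.6 kcal/mol at ωB97M-V/def2-TZVP. Take the shifts one at a time: in electronic energy in the gas phase, the change from B3LYP-D3(BJ)/def2-SVP to B3LYP-D3(BJ)/def2-TZVP//B3LYP-D3(BJ)/def2-SVP raises the barrier, counted from the separated molecules, by 3.9 kcal/mol. Next, in electronic energy in the gas phase, the change from B3LYP-D3(BJ)/def2-SVP to M06-2X/6-31G(d)//B3LYP-D3(BJ)/def2-SVP raises the barrier, counted from the separated molecules, by 5.7 kcal/mol. And in electronic energy in the gas phase, the change from B3LYP-D3(BJ)/def2-SVP to ωB97X-D/def2-SVP//B3LYP-D3(BJ)/def2-SVP raises the barrier, counted from the separated molecules, by 6.8 kcal/mol.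

Last comes the surrounding medium. Going from the gas phase to a conductor-like polarizable continuum model of acetonitrile at B3LYP-D3(BJ)/def2-SVP, in electronic energy, moves the barrier, counted from the separated molecules, by 0.4 kcal/mol, which counts as about the same, and going from the gas phase to the SMD (solvation model based on density) continuum model of acetonitrile at B3LYP-D3(BJ)/def2-SVP, in electronic energy, moves the barrier, counted from the separated molecules, by 0.1 kcal/mol, which counts as about the same. Then, going from the gas phase to a conductor-like polarizable continuum model of toluene at B3LYP-D3(BJ)/def2-SVP, in electronic energy, moves the barrier, counted from the separated molecules, by 0.3 kcal/mol, which counts as about the same, and going from the gas phase to the SMD (solvation model based on density) continuum model of toluene at B3LYP-D3(BJ)/def2-SVP, in electronic energy, moves the barrier, counted from the separated molecules, by 0.2 kcal/mol, which counts as about the same.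

That leaves where the step leads. The path has a -34.4 kcal/mol reaction energy in electronic energy between the minima at the two ends of the path at ωB97M-V/def2-TZVP//B3LYP-D3(BJ)/def2-SVP in the gas phase. It also has a -30.6 kcal/mol reaction energy in electronic energy between the minima at the two ends of the path at B3LYP-D3(BJ)/def2-SVP in the gas phase. The calculation adds a -40.6 kcal/mol reaction energy in electronic energy between the separate, relaxed molecules of the two sides at ωB97M-V/def2-TZVP//B3LYP-D3(BJ)/def2-SVP in the gas phase. The blind forecast of -20.0 kcal/mol for the reaction energy in electronic energy between the separate, relaxed molecules of the two sides at ωB97M-V/def2-TZVP//B3LYP-D3(BJ)/def2-SVP in the gas phase lies 20.6 kcal/mol over the calculated value.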